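What happens to this molecule as it comes apart, and how high is the barrier of the step?

Two methyl groups, a formally negative oxygen and a carbon sit on the formally positive nitrogen of `C[N+:4](C)([C@H:5](C=O)[CH3:8])[O-:9]`. That nitrogen is N4, the oxygen is O9 and the carbon is C5. Next to the nitrogen, C5 carries one hydrogen, an aldehyde group and the methyl carbon C8, and it is a stereocentre as drawn. One of the three hydrogens on C8 is called H8 here. Counting along the chain of atoms, O9 and C8 stand three bonds apart, through N4 and C5. The reaction as drawn is `C[N+:4](C)([C@H:5](C=O)[CH3:8])[O-:9]>>O=C[CH:5]=[CH2:8].C[N:4](C)[OH:9]`. The step drawn here, read from left to right, is a Cope elimination.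

Start at the hydrogen. H8-C8 breaks and H8-O9 forms, so H8 leaves the methyl carbon and ends on the oxygen. In the same step, C5-N4 breaks, and this is the bond that separates the nitrogen from the carbon chain. C8-C5 rises to a double bond. The nitrogen-oxygen bond stays, and so do the aldehyde group and both methyl groups on nitrogen. One molecule gives two. The carbon product is `[CH2:8]=[CH:5]C=O`, an unsaturated aldehyde in which C8 is now a methylene end and C5, bearing one hydrogen and the aldehyde group, is a stereocentre no more. The nitrogen product is `C[N:4](C)[OH:9]`, with N4 and O9 now neutral, N4 bearing the two methyl groups and O9 bearing the former H8.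

Barriers from the reactant at its lowest located minimum, in electronic energy, in the gas phase, on geometries optimised at B3LYP-D3(BJ)/def2-SVP. This step's barrier is 10.8 kcal/mol at B3LYP/def2-SVP and 11.3 kcal/mol at B3LYP-D3(BJ)/def2-SVP: it moves by +0.5 kcal/mol. For that change the class's median is +0.6 kcal/mol over 58 steps computed alike; eight of ten lie between -0.2 kcal/mol and +1.3 kcal/mol; this step lies inside that span. A next step of this class computed alike: its barrier at B3LYP/def2-SVP plus the class's median, give or take 0.8 kcal/mol, is what to expect at B3LYP-D3(BJ)/def2-SVP: it held in eight of ten or more of these steps. On this step itself 10.8 kcal/mol with the median added gives 11.4 kcal/mol, 0.1 kcal/mol from the 11.3 kcal/mol at B3LYP-D3(BJ)/def2-SVP: within that allowance; taken as it is, the barrier at B3LYP/def2-SVP misses that at B3LYP-D3(BJ)/def2-SVP by 0.5 kcal/mol; this step is one of the 58 steps counted. With the geometries unchanged, a better level, ωB97M-V/def2-TZVP, gives this step a barrier of 24.1 kcal/mol.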